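How does the cyanate in `CC/[CH:2]=[CH:9]/[CH2:6][O:3][C:4]#[N:7]>>CC[C@H:2]([CH:9]=[CH2:6])[N:7]=[C:4]=[O:3]` become the isocyanate on the right, and how high is the barrier on the way?

Start with the bonds that have to be made and broken: N7-C2 forms and O3-C6 breaks. Those are the two bonds that appear or vanish outright. Everything else is a change of bond order along the atoms that lie between them.

To see that, read the left side as a chain. C2 bears the ethyl group and is double-bonded to C9. C9 is joined to C6, a methylene carbon. C6 holds O3, O3 holds C4, and C4 is triple-bonded to N7. That gives a line of six atoms with C2 and N7 at its ends. So the bond that is lost is the middle one of the chain, and the new bond joins its two ends.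

Now count what the remaining bonds must do to leave every atom with a proper valence. O3 gives up C6, so C4-O3 rises to a double bond. C6 gives up O3, so C6-C9 rises to a double bond. N7 takes on C2, so N7-C4 drops to a double bond. C2 takes on N7, so C9-C2 drops to a single bond. At the saddle point the reacting atoms form a ring of six atoms, namely C2, C9, C6, O3, C4 and N7.

The right side reads accordingly. C2 now carries N7, the ethyl group, a hydrogen and the vinyl group made of C9 and C6, which makes four different substituents, and it is drawn as a stereocentre. The carbons C2, C9 and C6 are still linked in that sequence, and so are O3, C4 and N7. The link between the two units has passed from C6 to the opposite end, C2, and from O3 to N7. No atom enters or leaves, so reactant and product are isomers.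

Each number in a solvent rests on single points at the gas-phase geometries, in electronic energy at B3LYP-D3(BJ)/def2-SVP, and is set against the gas phase; the barrier is counted from the minimum at the reactant end of the path; up to 0.5 kcal/mol counts as about the same.

The calculation gives the rearrangement a barrier of 12.7 kcal/mol in the gas phase.

For acetonitrile, the conductor-like model lowers the barrier by 1.1 kcal/mol; SMD lowers it by 1.5 kcal/mol.

For toluene, the conductor-like model lowers the barrier by 0.5 kcal/mol; SMD lowers it by 0.7 kcal/mol: the first counts as about the same as in the gas phase.

In the conductor-like model the barrier comes out 0.6 kcal/mol lower in acetonitrile than in toluene.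

By charge is meant the IAO charge.

The labelled atoms are C2, C9, C6, O3, C4 and N7 as drawn, and at them N7-C2 forms, O3-C6 breaks, C4-O3 and C6-C9 rise to double bonds, N7-C4 drops to a double bond and C9-C2 drops to a single bond.

The labelled atoms bear 0.27 e more charge, whatever its sign, at the transition state than at the reactant end of the path.

Of every 100 steps computed alike whose labelled atoms bear over 0.10 e more charge, signs aside, at the transition state, acetonitrile in the conductor-like model lowers the barrier in 64, leaves it about the same in 20 and raises it in 16: this step is one of the 64 with the lower barrier; in SMD acetonitrile lowers this step's barrier.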